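The ring in which the bonds change has five atoms at the saddle point of `c1ccc([N+:8](=[CH2:3])[O-:5])cc1.FC(F)C[C:9]#[CH:4]>>FC(F)C[C:9]1=[CH:4][CH2:3][N:8](c2ccccc2)[O:5]1`. Its members are C3, N8, O5, C9 and C4.

The step drawn here, read from left to right, is a 1,3-dipolar cycloaddition of a nitrone to an alkyne.

What do the drawn structures demand? In `[CH2:3]=[N+:8]([O-:5])c1ccccc1`, N8 bears the phenyl group, the methylene end C3 and the negatively charged O5. In `[CH:4]#[C:9]CC(F)F`, C4 is the terminal carbon with its hydrogen, and C9 carries a chain ending in two fluorine atoms. Two bonds form, C3-C4 and O5-C9, and they close the ring of the product. C3-N8 drops to a single bond. C4-C9 is drawn triple on the left and double on the right.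

Where was the geometry found? The saddle point and the minima on both sides were optimised at B3LYP-D3(BJ)/def2-SVP, and every other level is a single point on those structures. Two questions are open: how high is the barrier at each level, and what is the reaction energy at each?

Unless something else is named, an energy here is an electronic energy at B3LYP-D3(BJ)/def2-SVP in the gas phase and a barrier is counted from the separated molecules.

The barrier comes next. The calculation starts with a barrier that comes to 2.4 kcal/mol above the separated molecules, in electronic energy at B3LYP-D3(BJ)/def2-SVP in the gas phase. The next single point brings a barrier that comes to 7.0 kcal/mol above the separated molecules, in electronic energy at B3LYP-D3(BJ)/def2-TZVP//B3LYP-D3(BJ)/def2-SVP in the gas phase. Two others yield a barrier that comes to 5.2 kcal/mol above the separated molecules, in electronic energy at PBE0-D3(BJ)/def2-TZVP//B3LYP-D3(BJ)/def2-SVP in the gas phase and a barrier that comes to 8.8 kcal/mol above the separated molecules, in electronic energy at M06-2X/def2-TZVP//B3LYP-D3(BJ)/def2-SVP in the gas phase. The series ends with a barrier that comes to 7.9 kcal/mol above the separated molecules, in electronic energy at ωB97M-V/def2-TZVP//B3LYP-D3(BJ)/def2-SVP in the gas phase and a barrier that comes to 8.2 kcal/mol above the separated molecules, in electronic energy at ωB97X-D/6-311+G(d,p)//B3LYP-D3(BJ)/def2-SVP in the gas phase.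

What about the two ends of the step? On the optimised minima, the starting entry is a reaction energy of -56.5 kcal/mol between the separate, relaxed molecules of the two sides, in electronic energy at B3LYP-D3(BJ)/def2-SVP in the gas phase. The single points begin with a reaction energy of -48.2 kcal/mol between the separate, relaxed molecules of the two sides, in electronic energy at B3LYP-D3(BJ)/def2-TZVP//B3LYP-D3(BJ)/def2-SVP in the gas phase. Then come a reaction energy of -57.8 kcal/mol between the separate, relaxed molecules of the two sides, in electronic energy at PBE0-D3(BJ)/def2-TZVP//B3LYP-D3(BJ)/def2-SVP in the gas phase and a reaction energy of -53.2 kcal/mol between the separate, relaxed molecules of the two sides, in electronic energy at M06-2X/def2-TZVP//B3LYP-D3(BJ)/def2-SVP in the gas phase. The series closes with a reaction energy of -55.3 kcal/mol between the separate, relaxed molecules of the two sides, in electronic energy at ωB97M-V/def2-TZVP//B3LYP-D3(BJ)/def2-SVP in the gas phase and a reaction energy of -54.2 kcal/mol between the separate, relaxed molecules of the two sides, in electronic energy at ωB97X-D/6-311+G(d,p)//B3LYP-D3(BJ)/def2-SVP in the gas phase.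

How far does each barrier lie from the one at the level of the geometry? Taking the single points in the same order, from B3LYP-D3(BJ)/def2-SVP to B3LYP-D3(BJ)/def2-TZVP//B3LYP-D3(BJ)/def2-SVP the barrier, counted from the separated molecules, rises by 4.6 kcal/mol; both barriers are in electronic energy in the gas phase. For the second of them, from B3LYP-D3(BJ)/def2-SVP to PBE0-D3(BJ)/def2-TZVP//B3LYP-D3(BJ)/def2-SVP the barrier, counted from the separated molecules, rises by 2.8 kcal/mol; both barriers are in electronic energy in the gas phase. For the third, from B3LYP-D3(BJ)/def2-SVP to M06-2X/def2-TZVP//B3LYP-D3(BJ)/def2-SVP the barrier, counted from the separated molecules, rises by 6.4 kcal/mol; both barriers are in electronic energy in the gas phase. For the fourth, from B3LYP-D3(BJ)/def2-SVP to ωB97M-V/def2-TZVP//B3LYP-D3(BJ)/def2-SVP the barrier, counted from the separated molecules, rises by 5.5 kcal/mol; both barriers are in electronic energy in the gas phase. For the fifth, from B3LYP-D3(BJ)/def2-SVP to ωB97X-D/6-311+G(d,p)//B3LYP-D3(BJ)/def2-SVP the barrier, counted from the separated molecules, rises by 5.8 kcal/mol; both barriers are in electronic energy in the gas phase.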